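`CC(=O)[C:3]#[N+:8][O-:9].CS(=O)(=O)/[CH:5]=[CH:6]/C`

Two bonds have to be made in this step: C3-C6 forms and O9-C5 forms. The partners are `CC(=O)[C:3]#[N+:8][O-:9]` and `CS(=O)(=O)/[CH:5]=[CH:6]/C`, and the product is `CC(=O)[C:3]1=[N:8][O:9][C@H:5](S(C)(=O)=O)[C@H:6]1C`. As drawn, C3-N8 drops to a double bond and C6-C5 drops to a single bond. The product holds a ring of five atoms, with the acetyl group on C3, the methyl group on C6 and the methylsulfonyl group on C5. How high is the barrier of this ring closure, and how does the number depend on the way it is quoted?

A convention is needed before any value can be read: energies are given in electronic energy at ωB97M-V/def2-TZVP//B3LYP-D3(BJ)/def2-SVP in the gas phase, unless something else is named, and a barrier is counted from the separated molecules. For the bare electronic energy the computed result is a 10.1 kcal/mol barrier in electronic energy above the separated molecules at ωB97M-V/def2-TZVP//B3LYP-D3(BJ)/def2-SVP in the gas phase.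

The kind of energy comes next. Zero-point energy is the vibrational energy that a molecule keeps even in its ground vibrational state. With that term included, the saddle point stands at a 10.9 kcal/mol barrier in electronic energy with zero-point energy above the separated molecules at ωB97M-V/def2-TZVP//B3LYP-D3(BJ)/def2-SVP in the gas phase. The thermal terms lead to a 10.5 kcal/mol barrier in enthalpy above the separated molecules at ωB97M-V/def2-TZVP//B3LYP-D3(BJ)/def2-SVP in the gas phase. What does the step to free energy do? In the calculation, going from electronic energy to free energy (harmonic, 1 atm) at B3LYP-D3(BJ)/def2-SVP in the gas phase raises the barrier, counted from the separated molecules, by 14.1 kcal/mol, and the corresponding value is a 24.2 kcal/mol barrier in free energy (harmonic, 1 atm) above the separated molecules at ωB97M-V/def2-TZVP//B3LYP-D3(BJ)/def2-SVP in the gas phase. Treating the low modes differently yields a 24.9 kcal/mol barrier in free energy (low modes after Grimme, 1 atm) above the separated molecules at ωB97M-V/def2-TZVP//B3LYP-D3(BJ)/def2-SVP in the gas phase. Changing the standard state as well leaves a 23.1 kcal/mol barrier in free energy (low modes after Grimme, 1 M) above the separated molecules at ωB97M-V/def2-TZVP//B3LYP-D3(BJ)/def2-SVP in the gas phase.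

The level of theory is the second variable, with the geometries kept fixed. Side by side, the barrier in electronic energy above the separated molecules in the gas phase, always with the saddle point and the minima on both sides as optimised at B3LYP-D3(BJ)/def2-SVP, comes to 4.3 kcal/mol at B3LYP-D3(BJ)/def2-SVP, 12.5 kcal/mol at B3LYP/6-31G(d), 12.6 kcal/mol at M06-2X/def2-TZVP, 9.2 kcal/mol at ωB97X-D/def2-SVP and 10.1 kcal/mol at ωB97M-V/def2-TZVP. Expressed as differences, set against B3LYP-D3(BJ)/def2-SVP, ωB97X-D/def2-SVP//B3LYP-D3(BJ)/def2-SVP raises the barrier, counted from the separated molecules, by 4.9 kcal/mol, both in electronic energy in the gas phase. Likewise, set against B3LYP-D3(BJ)/def2-SVP, B3LYP/6-31G(d)//B3LYP-D3(BJ)/def2-SVP raises the barrier, counted from the separated molecules, by 8.2 kcal/mol, both in electronic energy in the gas phase. For the remaining functional, set against B3LYP-D3(BJ)/def2-SVP, M06-2X/def2-TZVP//B3LYP-D3(BJ)/def2-SVP raises the barrier, counted from the separated molecules, by 8.3 kcal/mol, both in electronic energy in the gas phase.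

The medium is the last variable. For the first continuum description, going from the gas phase to a conductor-like polarizable continuum model of toluene at B3LYP-D3(BJ)/def2-SVP, in electronic energy, raises the barrier, counted from the separated molecules, by 1.5 kcal/mol. With the other model of that solvent, going from the gas phase to the SMD (solvation model based on density) continuum model of toluene at B3LYP-D3(BJ)/def2-SVP, in electronic energy, raises the barrier, counted from the separated molecules, by 2.3 kcal/mol. Turning to acetonitrile, going from the gas phase to a conductor-like polarizable continuum model of acetonitrile at B3LYP-D3(BJ)/def2-SVP, in electronic energy, raises the barrier, counted from the separated molecules, by 2.8 kcal/mol. Finally, going from the gas phase to the SMD (solvation model based on density) continuum model of acetonitrile at B3LYP-D3(BJ)/def2-SVP, in electronic energy, raises the barrier, counted from the separated molecules, by 2.7 kcal/mol.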